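Across `CC[C:2](=[CH2:5])/[CH:9]=[CH:7]\[CH3:6]>>CC/[C:2]([CH3:5])=[CH:9]/[CH:7]=[CH2:6]`, H6-C5 forms. In the same step, H6-C6 breaks. Both structures are hydrocarbons: open-chain conjugated dienes of seven carbons and isomers of one another. As drawn, from left to right, this step is a [1,5]-sigmatropic hydrogen shift. The reacting atoms make up a chain of five carbons, C5, C2, C9, C7 and C6, and the migrating hydrogen H6 starts on C6, at one end of that chain. In the reactant, C6 is a methyl carbon that carries H6 and two other hydrogens and is bonded to C7. At the opposite end, C5 is a methylene carbon, doubly bonded to C2. The two double bonds of the diene are C2-C5 and C7-C9, and the single bond C2-C9 joins them. The drawing places C2 and C6 cis across C7-C9. H6 moves from C6 to C5, and these are the only two bonds that form or break in the step. The four carbon-carbon bonds of the chain change along with them: C2-C5 drops to a single bond, C7-C9 drops to a single bond, C2-C9 rises to a double bond, and C6-C7 rises to a double bond. The product is again a conjugated diene, now with the double bonds C2-C9 and C6-C7. Here C6 is a methylene end, and C5 is a methyl carbon holding the former H6 and its two original hydrogens. The only group that stands outside the chain is the ethyl group on C2, the atom next to both C5 and C9. It stays on C2 in the product, where C2 carries that ethyl group and the new methyl group C5, and the drawing places C5 cis to C7 across C2-C9. C9 and C7 each hold one hydrogen in both structures. The question for the path is how far the transfer of H6 from C6 to C5 has come at the saddle point. Counted from the minimum at the reactant end of the path, the energies are electronic, at B3LYP-D3(BJ)/def2-SVP in the gas phase; how far a bond has come is measured by the share made of its change in Wiberg bond order from end to end of the path. This step's barrier is 32.6 kcal/mol and its reaction energy -0.7 kcal/mol. At the saddle point H6-C5 measures 1.44 Å (bond order 0.46) and H6-C6 measures 1.43 Å (bond order 0.47). The 508 steps of its class, computed alike, have a median of 49% for how far the two forming and breaking bonds have come at the saddle point, and eight of ten lie between 47% and 51%; here it is 50% on the mean: this step lies at the upper edge of that span. Up to a reaction energy of -3.4 kcal/mol, their median, these steps make up the half with the lower reaction energies, with saddle points at a median of 49%; the other half at 50%: in this class the two halves do not part clearly; this step is of the half with the higher reaction energies. Beside two other classes computed alike, from the most downhill on, each with its median reaction energy and the median of how far the bonds have come at its saddle points: 410 steps of the kind a 1,3-dipolar cycloaddition of a nitrile sulfide to an alkene: -33.6 kcal/mol, 27%; 45 steps of the kind a 1,3-dipolar cycloaddition of an azimine to an alkene: -26.9 kcal/mol, 39%; this step's own class, 508 steps: -3.4 kcal/mol, 49%. At the more reliable ωB97M-V/def2-TZVP the median reaction energy for the 1,3-dipolar cycloaddition of a nitrile sulfide to an alkene would be about -44 kcal/mol in place of -33.6 kcal/mol.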